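`C[c:1]1nc[cH:4][n:7][n:8]1.CO[C:2]#[CH:5]`

Take C1-C2, C4-C5, C1-N8 and N7-C4 in `C[c:1]1nc[cH:4][n:7][n:8]1.CO[C:2]#[CH:5]>>CO[c:2]1[c:1](C)nc[cH:4][cH:5]1.[N:7]#[N:8]`: which of these have to be made, and which broken? The step drawn here, read from left to right, is a Diels-Alder reaction of a triazine or pyridazine with an alkyne in which dinitrogen leaves in the same kinetic step. From the saddle point the path followed at this level leads down to the aromatic ring and dinitrogen and passes the bicyclic adduct's geometry without stopping at a minimum. You make C1-C2 and C4-C5, and you break C1-N8 and N7-C4. What is the molecule on the left? It is a triazine, a six-membered ring with three nitrogens. N7 and N8 are neighbours, and the remaining nitrogen, unlabelled, stands between C1 and an unlabelled ring carbon. C1 carries a methyl group and is bonded to N8; C4 carries a hydrogen and is bonded to N7. And its partner? It is a terminal alkyne: C2 carries a methoxy group through oxygen, and C5 carries a hydrogen. What comes out? A pyridine ring is new, and C2-C5, triple in the alkyne, is now one of its ring bonds. In that ring C1 bears the methyl group and C2 the methoxy group, with C4 and C5 each bearing a hydrogen. N7 and N8 depart as dinitrogen, joined to each other by a triple bond. On geometries from B3LYP-D3(BJ)/def2-SVP throughout: electronic energies in the gas phase, with barriers from the separated molecules. This step's barrier reads 19.6 kcal/mol at B3LYP-D3(BJ)/def2-SVP and 23.1 kcal/mol at B3LYP-D3(BJ)/def2-TZVP, a move by +3.5 kcal/mol. Over 296 steps of the class, computed alike, that change has a median of +3.5 kcal/mol; its middle eight tenths run from +2.7 kcal/mol to +5.0 kcal/mol: this step lies inside that span. The barrier at B3LYP-D3(BJ)/def2-TZVP of a next step computed alike is estimated by its barrier at B3LYP-D3(BJ)/def2-SVP with the class's median added, give or take 1.5 kcal/mol: the sum lay that near in eight of ten or more of the steps counted. Taken as it is, this step's barrier at B3LYP-D3(BJ)/def2-SVP misses the one at B3LYP-D3(BJ)/def2-TZVP by 3.5 kcal/mol; the sum with the median is 23.1 kcal/mol, 0.0 kcal/mol the distance left: within the allowance. The 296 steps counted include this step.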